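Which bonds change in the step `O=[S:10]1(=O)[CH2:7][CH:1]=[CH:9][CH:3]=[C:5](c2cccnc2)[CH2:4]1>>O=[S:10]=O.c1cncc([C:5](/[CH:3]=[CH:9]\[CH:1]=[CH2:7])=[CH2:4])c1`, and how does this step stand in its class? In `O=[S:10]1(=O)[CH2:7][CH:1]=[CH:9][CH:3]=[C:5](c2cccnc2)[CH2:4]1` a sulfonyl group, sulfur S10 with its two oxygens, is bonded to two methylene carbons, C7 and C4. Next to C7 stands C1, a ring carbon with one hydrogen; next to C4 stands C5, which has no hydrogen and carries a pyridine ring. The step drawn here, read from left to right, is a cheletropic loss of sulfur dioxide from a 2,7-dihydrothiepine 1,1-dioxide to a hexa-1,3,5-triene whose middle double bond is cis along the chain. The sulfur-containing ring of the reactant has seven atoms, sulfur and six carbons. In sequence its atoms are S10, C7, C1, C9, C3, C5 and C4; C1 is double-bonded to C9, and C3 to C5. The pyridine ring on C5 is attached through a carbon separated from the ring nitrogen by one further ring carbon. C9 and C3 each carry one hydrogen. On the product side stand two molecules. One is sulfur dioxide, `O=[S:10]=O`, in which S10 is bonded to its two oxygens and to nothing else. The other is the open-chain triene `[CH2:7]=[CH:1]/[CH:9]=[CH:3]\[C:5](=[CH2:4])c1cccnc1`, whose six-carbon chain runs C4, C5, C3, C9, C1, C7, with a methylene end at C4, a methylene end at C7 and the pyridine ring on C5. Two bonds break: C7-S10 and C4-S10. No pair of atoms that stands apart in the reactant is bonded in the products. Within the carbon chain, C7-C1 rises to a double bond, C9-C3 rises to a double bond and C5-C4 rises to a double bond. C1-C9 drops to a single bond, and C3-C5 drops to a single bond. One set of geometries, optimised at B3LYP-D3(BJ)/def2-SVP, serves both levels; by reaction energy is meant the difference between the separate, relaxed molecules of the two sides; electronic energies in the gas phase are used throughout. At B3LYP-D3(BJ)/def2-SVP this step's reaction energy is 17.2 kcal/mol; at B3LYP-D3(BJ)/def2-TZVP it is 19.3 kcal/mol: the reaction energy shifts by +2.1 kcal/mol. For this class (137 counted steps), the shift has a median of +3.2 kcal/mol, eight of ten from +1.7 kcal/mol to +3.9 kcal/mol; this step is among those counted and lies inside that span. For a further step of this class, its reaction energy at B3LYP-D3(BJ)/def2-SVP plus 3.2 kcal/mol stands for the one at B3LYP-D3(BJ)/def2-TZVP, give or take 1.5 kcal/mol, as far as that span reaches from the median; that margin is on the change of level alone. On this step: 17.2 kcal/mol plus 3.2 kcal/mol gives 20.4 kcal/mol; the value computed at B3LYP-D3(BJ)/def2-TZVP is 19.3 kcal/mol; the difference, 1.1 kcal/mol, is inside the margin.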